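In the substrate `Clc1cc(/[CH:4]=[CH:3]/C(=O)OCC)c(OC(=O)c2c(C)nc(c(n2)C)C)cc1`, the alkene carbon C3 bears the ethyl ester group and C4 bears a benzene ring. That ring carries a chlorine and, on the carbon next to the one joined to C4, an oxygen. This oxygen belongs to a second ester, whose carbonyl carbon sits on a trimethylpyrazine ring. In the cyclopentadiene `[CH:1]1[CH:6]=[CH:9]C[CH:2]=1`, C9 and C2 are the ring carbons joined to the methylene group, and each bears one hydrogen. The product is `Cc1c(nc(C)c(C(=O)Oc2ccc(cc2[C@@H:4]2[C@@H:3](C(OCC)=O)[C@@H:2]3C[C@H:9]2[CH:6]=[CH:1]3)Cl)n1)C`. In kind, the step is a Diels-Alder reaction.

Comparing the two sides as drawn, C4-C9 and C3-C2 form, and no bond breaks outright. C3-C4 becomes a single bond, as do C9-C6 and C1-C2, while C6-C1 becomes a double bond. Both geometries and energies are those of a neural network potential named OrbMol v2. The potential was trained to match ωB97M-V with def2-TZVPD. Energies and geometries both carry a correction from a small network taught on like steps at the potential's target DFT level.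

The two alkene carbons bear unlike groups, whereas C9 and C2 are alike in what they bear. Do the two forming bonds differ in length at the saddle point? C4-C9 in the transition structure, 2.17 Å, and C3-C2, 2.18 Å, are about the same. The calculation sets beside them a C4-C9 distance of 1.57 Å at the product end of the path and a C3-C2 distance of 1.56 Å in the path's last minimum.

Charges and Wiberg bond orders were computed with GFN2-xTB. How do the two forming bonds compare by this measure, and what has become of the bonds drawn double in the reactants? The forming bonds show a bond order of 0.34 for C4-C9 at the transition state and a bond order of 0.33 for C3-C2. The alkene of the substrate shows a bond order of 1.41 for C3-C4. Within the diene, the computed structure has a bond order of 1.45 for C9-C6, a bond order of 1.42 for C6-C1 and a bond order of 1.44 for C1-C2.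

Which partner gives electrons? The cyclopentadiene has given up electron density at the transition state, and the substrate has taken up electron density at the transition state.

How high is the barrier, and where does the step finish in energy? Barriers count from the separate molecules, as gas-phase electronic energy. The calculation shows a 14.5 kcal/mol barrier. For the two sides of the step, it gives a reaction energy that comes to -25.2 kcal/mol between the separate, relaxed molecules of both sides. The path began from a single initial conformer. The carbonyl group on the alkene lies under the diene (endo), and the other approach is not told here.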